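`CC(=O)Oc1ccc[c:5]([N:2]=[N+:7]=[N-:4])[n:1]1`

Start at the ring nitrogen N1 of the pyridine. One neighbour, C5, carries the azide chain, running N2, N7, N4. The carbon on the other side of N1 carries the ester group through its oxygen. The step as drawn is `CC(=O)Oc1ccc[c:5]([N:2]=[N+:7]=[N-:4])[n:1]1>>CC(=O)Oc1ccc[c:5]2[n:2][n:7][n:4][n:1]12`. The step drawn here, read from left to right, is an azide-tetrazole ring closure. The end nitrogen N4 of the chain reaches back to N1, and N1-N4 forms. The product keeps the six-membered ring and has a new five-membered ring fused onto it.

The forecaster reasoned that the straight azide chain would have to bend a great deal, and that the lone pair on N1 would have to be pushed toward N4 against electrostatic repulsion. The forecaster expected the ester oxygen to pull density out of the ring, which should make N1 a weaker nucleophile and raise the barrier. It reasoned that the oxygen would face N4 in the closed product, and that lone-pair repulsion would count against the ring form. The forecaster thought the new ring would gain enough stabilization to roughly cancel these penalties, so the closed form should end slightly below the open one.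

Now the height of the step: unless something else is named, an energy here is an electronic energy at ωB97M-V/def2-TZVP on geometries from B3LYP-D3(BJ)/def2-SVP in the gas phase, and a barrier is counted from the reactant at its lowest located minimum. The calculation gives a barrier in electronic energy above the reactant at its lowest located minimum at ωB97M-V/def2-TZVP//B3LYP-D3(BJ)/def2-SVP in the gas phase that comes to 21.7 kcal/mol. For the climb itself, the blind forecast of 24.0 kcal/mol for the barrier in electronic energy above the reactant at its lowest located minimum at ωB97M-V/def2-TZVP//B3LYP-D3(BJ)/def2-SVP in the gas phase came out 2.3 kcal/mol too high.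

The first correction leaves us with a barrier in electronic energy with zero-point energy above the reactant at its lowest located minimum at ωB97M-V/def2-TZVP//B3LYP-D3(BJ)/def2-SVP in the gas phase that comes to 21.2 kcal/mol. Next stands a barrier in enthalpy above the reactant at its lowest located minimum at ωB97M-V/def2-TZVP//B3LYP-D3(BJ)/def2-SVP in the gas phase that comes to 20.5 kcal/mol. Free energy brings a barrier in free energy (harmonic, 1 atm) above the reactant at its lowest located minimum at ωB97M-V/def2-TZVP//B3LYP-D3(BJ)/def2-SVP in the gas phase that comes to 22.6 kcal/mol. The treatment of low modes after Grimme gives each vibration an entropy between that of a harmonic oscillator and that of a free rotor, closer to the rotor the softer the vibration, while zero-point energy and enthalpy stay harmonic. That treatment gives a barrier in free energy (low modes after Grimme, 1 atm) above the reactant at its lowest located minimum at ωB97M-V/def2-TZVP//B3LYP-D3(BJ)/def2-SVP in the gas phase that comes to 22.1 kcal/mol. A change of standard state brings a barrier in free energy (harmonic, 1 M) above the reactant at its lowest located minimum at ωB97M-V/def2-TZVP//B3LYP-D3(BJ)/def2-SVP in the gas phase that comes to 22.6 kcal/mol, and beside it stands a barrier in free energy (low modes after Grimme, 1 M) above the reactant at its lowest located minimum at ωB97M-V/def2-TZVP//B3LYP-D3(BJ)/def2-SVP in the gas phase that comes to 22.1 kcal/mol.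

Now the level of theory. Keeping the structures of the saddle point and of the minima on both sides as B3LYP-D3(BJ)/def2-SVP gave them, the barrier in electronic energy above the reactant at its lowest located minimum in the gas phase is 22.7 kcal/mol at B3LYP-D3(BJ)/def2-SVP, 24.2 kcal/mol at M06-2X/6-311+G(d,p), 22.7 kcal/mol at M06-2X/6-31G(d) and 21.7 kcal/mol at ωB97M-V/def2-TZVP. Set against B3LYP-D3(BJ)/def2-SVP, M06-2X/6-311+G(d,p)//B3LYP-D3(BJ)/def2-SVP raises the barrier, counted from the reactant at its lowest located minimum, by 1.5 kcal/mol, both in electronic energy in the gas phase. In the same comparison, set against B3LYP-D3(BJ)/def2-SVP, M06-2X/6-31G(d)//B3LYP-D3(BJ)/def2-SVP moves the barrier, counted from the reactant at its lowest located minimum, by 0.0 kcal/mol, which counts as about the same, both in electronic energy in the gas phase.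

The path ends with a 1.3 kcal/mol reaction energy in electronic energy between the minima at the two ends of the path at ωB97M-V/def2-TZVP//B3LYP-D3(BJ)/def2-SVP in the gas phase. The geometry's own level has a 6.6 kcal/mol reaction energy in electronic energy between the minima at the two ends of the path at B3LYP-D3(BJ)/def2-SVP in the gas phase. The last number is a -0.5 kcal/mol reaction energy in electronic energy between the separate, relaxed molecules of the two sides at ωB97M-V/def2-TZVP//B3LYP-D3(BJ)/def2-SVP in the gas phase. The blind forecast of -1.0 kcal/mol for the reaction energy in electronic energy between the separate, relaxed molecules of the two sides at ωB97M-V/def2-TZVP//B3LYP-D3(BJ)/def2-SVP in the gas phase came out 0.5 kcal/mol too low, which counts as a hit.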